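On seeing `N[C:9](=O)[C:3](=O)[NH:6]O`, the forecaster thought of a four-centre hydrogen transfer coupled to carbon-carbon cleavage. The drawn structures fix the outline. H6 leaves N6 and ends on C9, the carbon of the primary amide group, while the link between the two carbonyl carbons, C3 and C9, is given up. The fragments are `N[CH:9]=O` and `O=[C:3]=[N:6]O`. Two bonds break and one bond forms, and the reacting atoms N6, C3, C9 and H6 close a ring of four atoms at the transition state.

The forecaster reasoned that such a four-centre step should be intrinsically costly, because the hydrogen would have to bridge two atoms that are not bonded to each other at poor angles. It reasoned that several features should moderate this cost. In the forecaster's view the bond between two carbonyl carbons would already be weakened. The departing heterocumulene was expected to be a stable species. The forecaster argued that the amino group on C9 could feed electron density into what it mistook for a developing carbonyl, though that carbonyl is already present in the reactant. It thought that N6 should be a relatively acidic donor, which would help the hydrogen to leave. Weighing these, the barrier was expected to lie above that of a six-centre retro-ene step and below that of a simple aldehyde decarbonylation. For the geometry, the forecaster pictured a strongly elongated carbon-carbon bond and a clearly stretched bond from nitrogen to hydrogen. The hydrogen was expected to stand roughly midway in its transfer, so the forecaster concluded that the transition state would be central.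

The geometry comes before the energy. The carbon-carbon link starts from a C3-C9 distance of 1.53 Å at the reactant end of the path, and the optimised saddle point has a C3-C9 distance of 2.10 Å at the transition state. On this distance, the forecast of 1.98 Å for C3-C9 came out 0.12 Å too short, which counts as a hit. The donor bond begins with an N6-H6 distance of 1.01 Å at the reactant end of the path and reaches an N6-H6 distance of 1.30 Å at the transition state. The forecast of 1.36 Å for N6-H6 came out 0.06 Å too long, which counts as a hit. The new contact of the hydrogen shows a C9-H6 distance of 1.40 Å, against a C9-H6 distance of 1.12 Å at the product end of the path.

How far each bond has come is a matter of bond orders; charges are IAO charges and bond orders are Wiberg bond orders in the IAO basis, at B3LYP-D3(BJ)/def2-SVP. By that count, C3-C9 has made 68% of its change in bond order at the transition state, and N6-H6 has made 54% of its change in bond order. For the forming bond, C9-H6 has made 42% of its change in bond order. In the calculation, on average the three forming and breaking bonds stand at 55% of their change in bond order. As to where the saddle point lies on the path, the blind forecast that the transition state would be central holds: the saddle point is central.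

There remains the height of the step. A word on convention: unless something else is named, an energy here is an electronic energy at ωB97M-V/def2-TZVP on geometries from B3LYP-D3(BJ)/def2-SVP in the gas phase, and a barrier is counted from the minimum at the reactant end of the path. The fragmentation has a 31.4 kcal/mol reaction energy in electronic energy between the minima at the two ends of the path at ωB97M-V/def2-TZVP//B3LYP-D3(BJ)/def2-SVP in the gas phase. The calculation finds a barrier in electronic energy above the minimum at the reactant end of the path at ωB97M-V/def2-TZVP//B3LYP-D3(BJ)/def2-SVP in the gas phase that comes to 90.0 kcal/mol. Concerning this height, the blind forecast of 62.0 kcal/mol for the barrier in electronic energy above the minimum at the reactant end of the path at ωB97M-V/def2-TZVP//B3LYP-D3(BJ)/def2-SVP in the gas phase came out 28.0 kcal/mol too low.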